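Begin with the drawn structures. In `C=C[C:8]#[N+:4][O-:9]` the carbon C8 carries a vinyl group and is joined to N4, which bears the formal positive charge; O9 bears the negative one. In `COC(=O)[C:1]#[C:2]C(F)(F)F` the alkyne carbon C1 carries a methyl ester group and C2 carries a trifluoromethyl group. The product `C=C[c:8]1[n:4][o:9][c:1](C(=O)OC)[c:2]1C(F)(F)F` is a ring of five atoms. C8-C2 forms and O9-C1 forms in the same step.

How high should the climb be? The forecaster reasoned that both groups on the alkyne pull electrons and that its empty orbital would therefore lie low. It reasoned that the filled orbital of the other partner would be pushed up somewhat by the vinyl group. The forecaster thought that such a pairing should react readily, and it expected a further lowering because the count starts from the separated molecules.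

How much energy should be set free? The forecaster argued that pi bonds of both partners would be traded for two sigma bonds and an aromatic ring, and it expected a large release.

A convention is needed now: energies are given in electronic energy at ωB97M-V/def2-TZVP//B3LYP-D3(BJ)/def2-SVP in the gas phase, unless something else is named, and a barrier is counted from the separated molecules. For this saddle point the calculation finds a barrier of 10.3 kcal/mol in electronic energy above the separated molecules at ωB97M-V/def2-TZVP//B3LYP-D3(BJ)/def2-SVP in the gas phase. The blind forecast of 11.0 kcal/mol for the barrier in electronic energy above the separated molecules at ωB97M-V/def2-TZVP//B3LYP-D3(BJ)/def2-SVP in the gas phase was 0.7 kcal/mol too high, which counts as a hit.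

The other side of the step comes next, with a reaction energy of -87.6 kcal/mol in electronic energy between the separate, relaxed molecules of the two sides at ωB97M-V/def2-TZVP//B3LYP-D3(BJ)/def2-SVP in the gas phase. On the reaction energy, the blind forecast of -65.0 kcal/mol for the reaction energy in electronic energy between the separate, relaxed molecules of the two sides at ωB97M-V/def2-TZVP//B3LYP-D3(BJ)/def2-SVP in the gas phase was 22.6 kcal/mol too high.

What happens to the same saddle point when the kind of energy changes? With the vibrations at rest included, going from electronic energy to electronic energy with zero-point energy at B3LYP-D3(BJ)/def2-SVP in the gas phase moves the barrier, counted from the separated molecules, by 0.6 kcal/mol, which counts as about the same. The enthalpy of activation is the difference in heat content between the saddle point and its starting point, thermal energy included. For that step, going from electronic energy to enthalpy at B3LYP-D3(BJ)/def2-SVP in the gas phase moves the barrier, counted from the separated molecules, by 0.3 kcal/mol, which counts as about the same.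

Free energy is the next kind. Here going from electronic energy to free energy (harmonic, 1 atm) at B3LYP-D3(BJ)/def2-SVP in the gas phase raises the barrier, counted from the separated molecules, by 14.2 kcal/mol. Changing the standard state leads to a barrier of 22.7 kcal/mol in free energy (harmonic, 1 M) above the separated molecules at ωB97M-V/def2-TZVP//B3LYP-D3(BJ)/def2-SVP in the gas phase. With the low modes treated after Grimme, the same saddle point shows a barrier of 23.1 kcal/mol in free energy (low modes after Grimme, 1 M) above the separated molecules at ωB97M-V/def2-TZVP//B3LYP-D3(BJ)/def2-SVP in the gas phase.

From where else can one count? The two partners form a complex, and from it the optimised structures yield a barrier of 15.8 kcal/mol in electronic energy above the complex of the two partners at ωB97M-V/def2-TZVP//B3LYP-D3(BJ)/def2-SVP in the gas phase. In free energy the same starting point has a barrier of 18.4 kcal/mol in free energy (harmonic, 1 M) above the complex of the two partners at ωB97M-V/def2-TZVP//B3LYP-D3(BJ)/def2-SVP in the gas phase.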